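`[H]/N=C\[CH:8]=[O:2].C1[CH2:6][CH:7]1[OH:3]`

Student: When cyclopropanol meets this imino aldehyde, what happens inside the ring of reacting atoms, and how high is the hill?

Tutor: Let us trace that ring by going round it atom by atom. It has six members: C8, O2, H3, O3, C7 and C6. Two of them, C8 and O2, belong to the aldehyde group of `[H]/N=C\[CH:8]=[O:2]`. The other four come from `C1[CH2:6][CH:7]1[OH:3]`, where C7 is the ring carbon that bears the hydroxyl group, O3 and H3 are that hydroxyl group, and C6 is a neighbouring methylene carbon of the three-membered ring. The product is `[H]/N=C\[CH:8]([OH:2])[CH2:6]C[CH:7]=[O:3]`.

Now read the changes off the drawings. C6-C8 forms, and this joins the two molecules. H3-O2 forms, which turns the old aldehyde oxygen into a hydroxyl group. C7-C6 breaks, and the three-membered ring opens. O3-H3 breaks. C7-O3 rises to a double bond, giving a new aldehyde at the far end of the chain, while C8-O2 drops to a single bond. Every one of these six bonds is an edge of the six-membered ring.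

That leaves several questions open. Do the bonds change in a single sweep, or is there a pause on the way? Where on the path does the transition state lie? And how high is it?

Two conventions come before any number. For the bonds, the bond orders are of Wiberg's kind, in the IAO basis and the charges are IAO charges. For the energies, unless something else is named, an energy here is an electronic energy at B3LYP-D3(BJ)/def2-SVP in the gas phase, and a barrier is counted from the complex of the two partners.

Now walk the path from the reactant end. At the first stop, look at the hydrogen between its two oxygens and at the opening edge of the small ring: at 25% of the stretch of the path in which the bonds change the electronic energy at B3LYP-D3(BJ)/def2-SVP in the gas phase is 16.4 kcal/mol above the complex of the two partners, with C6-C8 at 2.36 Å (bond order 0.14), H3-O2 at 1.53 Å (0.16), C7-C6 at 1.69 Å (0.77), O3-H3 at 1.00 Å (0.70).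

Where is the top? The calculation finds that the transition state comes at 48% of the stretch of the path in which the bonds change. As for its character, judged by how far the bond changes have come, the transition state is central. Looking at the individual bonds there, at the transition state, H3-O2, C7-C6 and O3-H3 are about equally far along.

Next, go over to the product side and look at the same four bonds again, asking which oxygen now holds H3 and which carbon now holds C6. The calculation shows that at 74% of the stretch of the path in which the bonds change the electronic energy at B3LYP-D3(BJ)/def2-SVP in the gas phase is 15.0 kcal/mol above the complex of the two partners, with C6-C8 at 2.03 Å (bond order 0.72), H3-O2 at 0.99 Å (0.71), C7-C6 at 2.11 Å (0.16), O3-H3 at 1.54 Å (0.15).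

On the question of a pause, along the path the bonds change in one stage.

That leaves the height. For the path we have just walked, the calculation gives a barrier of 27.5 kcal/mol in electronic energy above the complex of the two partners at B3LYP-D3(BJ)/def2-SVP in the gas phase. A second energy evaluation on the same geometries gives a barrier of 32.8 kcal/mol in electronic energy above the complex of the two partners at ωB97M-V/def2-TZVP//B3LYP-D3(BJ)/def2-SVP in the gas phase.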